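One bond forms and three break in `O=[c:2]1[o:5][n:7][c:6](-[c:3]2ccccc2-c2ccncc2)[o:4]1>>O=[C:2]=[O:5].c1cc[c:3]([N:7]=[C:6]=[O:4])c(-c2ccncc2)c1`: C3-N7 forms, and C3-C6, N7-O5 and C2-O4 break. The step drawn here, read from left to right, is a loss of carbon dioxide from a dioxazolone to an isocyanate (the Lossen type).

The reactant holds a five-membered ring of two carbons, two oxygens and one nitrogen. One ring carbon, C2, bears an exocyclic carbonyl oxygen. The other, C6, bears a benzene ring through C3, and that benzene ring carries a pyridine ring on the neighbouring carbon. Read from the drawing, C3 leaves C6 and ends up on N7, so the benzene ring passes from carbon to nitrogen. C2 departs with O5 and the carbonyl oxygen as carbon dioxide, and O5-C2 gains double-bond character. N7, C6 and O4 stay linked in the isocyanate, where C6-O4 gains double-bond character.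

The drawing is silent on energies. How high does the saddle point between these two sides stand, and how far does that height differ from one level of theory to the next? The saddle point and the minima on both sides were optimised at B3LYP-D3(BJ)/def2-SVP in the gas phase, and each other level is a single point on those structures. The discussion stays with this one saddle point and these levels.

What follows is electronic energy at B3LYP-D3(BJ)/def2-SVP in the gas phase wherever nothing else is named, with each barrier counted from the reactant at its lowest located minimum. The calculation places the saddle point at a 38.1 kcal/mol barrier in electronic energy above the reactant at its lowest located minimum at B3LYP-D3(BJ)/def2-SVP in the gas phase. The first single point yields a 37.7 kcal/mol barrier in electronic energy above the reactant at its lowest located minimum at B3LYP/6-31G(d)//B3LYP-D3(BJ)/def2-SVP in the gas phase. Next comes a 49.3 kcal/mol barrier in electronic energy above the reactant at its lowest located minimum at M06-2X/6-31G(d)//B3LYP-D3(BJ)/def2-SVP in the gas phase. The third single point delivers a 42.1 kcal/mol barrier in electronic energy above the reactant at its lowest located minimum at ωB97M-V/def2-TZVP//B3LYP-D3(BJ)/def2-SVP in the gas phase.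

Now the reaction energies, for the products `O=C=O` and `O=C=Nc1ccccc1-c1ccncc1`. The step as drawn comes to a -44.4 kcal/mol reaction energy in electronic energy between the separate, relaxed molecules of the two sides at B3LYP-D3(BJ)/def2-SVP in the gas phase. The first single point yields a -42.6 kcal/mol reaction energy in electronic energy between the separate, relaxed molecules of the two sides at B3LYP/6-31G(d)//B3LYP-D3(BJ)/def2-SVP in the gas phase. The second brings a -35.6 kcal/mol reaction energy in electronic energy between the separate, relaxed molecules of the two sides at M06-2X/6-31G(d)//B3LYP-D3(BJ)/def2-SVP in the gas phase. The third delivers a -40.7 kcal/mol reaction energy in electronic energy between the separate, relaxed molecules of the two sides at ωB97M-V/def2-TZVP//B3LYP-D3(BJ)/def2-SVP in the gas phase.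

What separates each single-point barrier from the one at the level of the optimisation? Going from B3LYP-D3(BJ)/def2-SVP to B3LYP/6-31G(d)//B3LYP-D3(BJ)/def2-SVP, in electronic energy in the gas phase, moves the barrier, counted from the reactant at its lowest located minimum, by 0.4 kcal/mol, which counts as about the same. Next, going from B3LYP-D3(BJ)/def2-SVP to M06-2X/6-31G(d)//B3LYP-D3(BJ)/def2-SVP, in electronic energy in the gas phase, raises the barrier, counted from the reactant at its lowest located minimum, by 11.2 kcal/mol. Finally, going from B3LYP-D3(BJ)/def2-SVP to ωB97M-V/def2-TZVP//B3LYP-D3(BJ)/def2-SVP, in electronic energy in the gas phase, raises the barrier, counted from the reactant at its lowest located minimum, by 4.0 kcal/mol.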